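The reaction to think through is `Brc1ccc([C:8]([CH2:4][CH2:2][CH:3]=[CH2:5])=[CH2:1])cc1>>Brc1ccc([C:8](=[CH2:4])[CH2:1][CH2:5][CH:3]=[CH2:2])cc1`. The forecaster pictured a chain of six carbons with the single bond C2-C4 set between two terminal alkenes. The forecaster reasoned that one concerted motion would break C2-C4 and close C5-C1 as both double bonds shifted one position inward. It reasoned that reactant and product were one molecule with the labels permuted. It concluded that the transition state must be symmetric. The breaking and forming bonds should then have equal lengths. The transition state should also lie exactly midway along the reaction coordinate.

The forecaster pictured a boat path with the two three-carbon halves stacked in an eclipsed arrangement. It expected this eclipsing to raise the barrier of the boat path above that of a chair. The forecaster judged the bromophenyl group on C8 to be the one substituent that counted. An aryl group at this central carbon should conjugate with the radical-like character expected to build up there at the transition state. That conjugation should tighten the transition state and shorten both partial bonds. It should also lower the barrier relative to the unsubstituted diene. The bromine on the ring should add only a mild tug on the electrons. The forecaster reasoned that a plain boat barrier less this aryl stabilisation would give the estimate for the step. The same tightening should bring the two partial bonds to one shared length below that of a parent boat. The forecaster concluded that the position would be central.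

As drawn, from left to right, this step is a Cope rearrangement. The molecules on the two sides of this step are the same, though atoms have changed places: the step is degenerate.

The drawn structures fix the atoms involved. The ring runs through C1, C8, C4, C2, C3 and C5 in that order, and C8 carries the bromophenyl ring on both sides of the arrow. In the calculation the saddle point is a boat, and the reacting atoms form a ring of six. The optimised structure has a single imaginary frequency of 511i cm-1, and the path runs in one stage. Of the stretching of the two forming and breaking bonds in the imaginary mode, C5-C1 makes up 51%, and of the stretching of the two forming and breaking bonds in the imaginary mode, C2-C4 makes up 49%.

Now the lengths, with the bond that breaks taken up here. This bond begins with C2-C4 at 1.54 Å at the reactant end of the path, and the saddle point has C2-C4 at 2.16 Å at the transition state. The forecast of 2.15 Å for C2-C4 proved 0.01 Å too short, which counts as a hit. The forming bond comes next: the optimised saddle point shows C5-C1 at 2.17 Å, set against C5-C1 at 1.55 Å at the product end of the path. The blind forecast of 2.15 Å for C5-C1 at the transition state proved 0.02 Å too short, which counts as a hit. C5-C1 at the transition state, 2.17 Å, and C2-C4, 2.16 Å, are about the same.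

As drawn, C5-C1 forms and C2-C4 breaks. C3-C2 and C4-C8 each rise to a double bond, while C5-C3 and C8-C1 each drop to a single bond. Bond orders are Wiberg bond orders in the IAO basis and charges are IAO charges, at B3LYP-D3(BJ)/def2-SVP. Across the ring, the saddle point has a C5-C1 bond order of 0.43 at the transition state and a C2-C4 bond order of 0.44. Around C3, the computed structure shows a C3-C2 bond order of 1.46 and a C5-C3 bond order of 1.46. Around C8, the aryl-bearing carbon, the values are a C4-C8 bond order of 1.40 and a C8-C1 bond order of 1.41. C5-C1 has made 44% of its change in bond order, and C2-C4 has made 56% of its change in bond order. On average the two forming and breaking bonds stand at 50% of their change in bond order. The blind forecast that the transition state would be central holds: the transition state is central.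

The charges on the ring carbons can be read in pairs, each atom at both points of the path. C5 carries a charge of -0.30 e on C5 at the reactant end of the path and then a charge of -0.27 e on C5 at the transition state. C1, its partner in the new bond, carries a charge of -0.30 e on C1 at the reactant end of the path and then a charge of -0.27 e on C1 at the transition state. C2 has a charge of -0.23 e on C2 at the reactant end of the path and then a charge of -0.26 e on C2 at the transition state. C4, its partner in the old bond, has a charge of -0.23 e on C4 at the reactant end of the path and then a charge of -0.26 e on C4 at the transition state.

What remains is the height of the climb. The setting, unless another is named: free energy (harmonic, 1 M), ωB97M-V/def2-TZVP//B3LYP-D3(BJ)/def2-SVP, the gas phase, with a barrier measured from the minimum at the reactant end of the path. The two ends of the path are set apart by a reaction energy of 2.3 kcal/mol at ωB97M-V/def2-TZVP//B3LYP-D3(BJ)/def2-SVP in the gas phase, in free energy (harmonic, 1 M), between the minima at the two ends of the path. For the step itself the calculation gives a 44.6 kcal/mol barrier at ωB97M-V/def2-TZVP//B3LYP-D3(BJ)/def2-SVP in the gas phase, in free energy (harmonic, 1 M), above the minimum at the reactant end of the path. The blind forecast of 39.0 kcal/mol for the barrier in free energy (harmonic, 1 M) above the minimum at the reactant end of the path at ωB97M-V/def2-TZVP//B3LYP-D3(BJ)/def2-SVP in the gas phase proved 5.6 kcal/mol too low.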